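How far along its path from reactants to product does the saddle point of the step `C[C:4]#[N+:2][CH2-:9].C[C:7]#[C:6]c1ccccn1>>C[C:4]1=[N:2][CH2:9][C:6](c2ccccn2)=[C:7]1C` lie, and where does that place stand among the steps of its class?

Two bonds have to be made, C4-C7 and C9-C6, and no bond has to be broken outright. The step drawn here, read from left to right, is a 1,3-dipolar cycloaddition of a nitrile ylide to an alkyne.

The nitrile ylide, `C[C:4]#[N+:2][CH2-:9]`, brings a chain of three reacting atoms: C4, N2 and C9. C4 stands at one end of the chain, is joined to N2 by a drawn triple bond and bears a methyl group. N2 stands in the middle and carries the formal positive charge. C9 is a methylene end: it carries the formal negative charge, and its neighbours are N2 and two hydrogens.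

The alkyne, `C[C:7]#[C:6]c1ccccn1`, brings its two triple-bonded carbons, C7 and C6. C7 bears a methyl group. C6 bears a pyridine ring, attached through the ring carbon next to the ring nitrogen. Each alkyne carbon thus carries a substituent, and neither carries a hydrogen.

The new bond C4-C7 joins two carbons that each bear a methyl group. The new bond C9-C6 joins the methylene end to the carbon that bears the pyridine ring. C7-C6 drops to a double bond, and so does C4-N2.

The product, `C[C:4]1=[N:2][CH2:9][C:6](c2ccccn2)=[C:7]1C`, holds a five-membered ring with one nitrogen atom in it. Read round, that ring runs C4, N2, C9, C6, C7 and back to C4. N2 and C9 bear no formal charge in the product, and C9 still has its two hydrogens. C4 and C7 keep their methyl groups, so these two groups stand on neighbouring atoms of the new ring, and C6 keeps the pyridine ring. The pyridine ring is drawn alike on both sides of the reaction and takes part in neither new bond.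

What remains to be answered is how far C4-C7 and C9-C6 have come at the saddle point.

At B3LYP-D3(BJ)/def2-SVP in the gas phase: electronic energies, counted from the complex of the two partners; a bond's progress is the share made of its change in Wiberg bond order between the path's two ends. The barrier comes to 12.3 kcal/mol, the reaction energy to -85.9 kcal/mol. The saddle point has C4-C7 at 2.36 Å (bond order 0.23) and C9-C6 at 2.58 Å (bond order 0.15). The 207 steps of its class, computed alike, have a median of 19% for how far the two forming bonds have come at the saddle point, and eight of ten lie between 16% and 20%; here it is 18% on the mean: this step lies inside that span. Of these steps the half with a reaction energy of -86.8 kcal/mol or under has its saddle points at a median of 18%, the other half at 19%: within a point of each other: in this class the two halves do not part; this step is of the less downhill half. Three classes, computed alike and ordered by their median reaction energies, each with that median and, behind it, the median of how far the bonds have come at its saddle points: this step's own class, 207 steps: -86.8 kcal/mol, 19%; 48 steps of the kind an uncatalysed four-centre hydrosilylation of an imine: -28.6 kcal/mol, 46%; 167 steps of the kind a [2+2] cycloreversion of a beta-lactone to a ketene and a carbonyl compound: +25.3 kcal/mol, 62%. In this step's class the bonds have come within 3 points of the class's median in eight of ten or more of the steps: so much to allow for on a next step of the class.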